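In `CCO[C:9]1=[CH:1]CCC1` the ethoxy group sits on C9, one of the two carbons of the double bond. Its neighbour across that double bond, C1, carries one hydrogen and no other substituent outside the ring. Both carbons belong to a ring of five carbons. The second molecule, `[N-:7]=[N+:5]=[O:6]`, is a chain of three atoms with N5 in the middle, N7 at one end and O6 at the other. Its two ends can meet the two carbons in two ways, and two new bonds form on either path. On the path named ethoxy-bearing carbon at oxygen, O6-C9 and N7-C1 form, as drawn in `[N-:7]=[N+:5]=[O:6].CCO[C:9]1=[CH:1]CCC1>>CCO[C@@:9]12CCC[C@@H:1]1[N:7]=[N:5][O:6]2`. On the path named ethoxy-bearing carbon at nitrogen, O6-C1 and N7-C9 form, as drawn in `[N-:7]=[N+:5]=[O:6].CCO[C:9]1=[CH:1]CCC1>>CCO[C@@:9]12CCC[C@@H:1]1[O:6][N:5]=[N:7]2`.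

From the structures one would expect a polarized pairing of an electron-rich alkene with an electron-poor dipole. The forecaster reasoned that the ethoxy group would push electron density onto C1 and that C9 would become cation-like. It reasoned that N7 should be the electrophilic end of the dipole. The forecaster pictured N7 reaching toward C1 and O6 closing onto C9. The ethoxy oxygen should then stabilize the positive charge on C9 by lone pair donation. The reverse orientation would mismatch the charge flow in the transition state. The forecaster expected that the path with oxygen on the ethoxy-bearing carbon would have the lower barrier, and it judged that a clear gap would separate the two paths.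

Energies are given in electronic energy at ωB97M-V/def2-TZVP//B3LYP-D3(BJ)/def2-SVP in the gas phase and a barrier is counted from the separated molecules, unless something else is named. As for the two barriers, the blind forecast that the ethoxy-bearing carbon at oxygen path would have the lower barrier holds: the barrier in electronic energy above the separated molecules at ωB97M-V/def2-TZVP//B3LYP-D3(BJ)/def2-SVP in the gas phase on the ethoxy-bearing carbon at nitrogen path, 32.0 kcal/mol, is higher than that on the ethoxy-bearing carbon at oxygen path, 25.9 kcal/mol. The blind forecast of 5.0 kcal/mol for the gap by which the ethoxy-bearing carbon at oxygen path would lie below the other, both barriers taken in electronic energy above the separated molecules at ωB97M-V/def2-TZVP//B3LYP-D3(BJ)/def2-SVP in the gas phase, came out 1.1 kcal/mol too small, which counts as a hit.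

The comparison can now move to the structures behind these energies. The reacting atoms form a ring of five atoms at the transition state on both paths. By bond order is meant the Wiberg bond order in the IAO basis, by charge the IAO charge, at B3LYP-D3(BJ)/def2-SVP. One optimised saddle point shows lengths of 2.29 Å for O6-C9 and 2.00 Å for N7-C1 at the transition state of the ethoxy-bearing carbon at oxygen path. Within that structure, at the transition state of the ethoxy-bearing carbon at oxygen path, O6-C9 is less advanced than N7-C1. The counterpart has lengths of 2.06 Å for O6-C1 and 2.06 Å for N7-C9 at the transition state of the ethoxy-bearing carbon at nitrogen path. Along the reaction coordinate, the transition state is early in both paths.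

Setting the two saddle points side by side, the barrier in electronic energy above the separated molecules at ωB97M-V/def2-TZVP//B3LYP-D3(BJ)/def2-SVP in the gas phase of the ethoxy-bearing carbon at nitrogen path lies 6.1 kcal/mol above that of the ethoxy-bearing carbon at oxygen path. The ethoxy-bearing carbon at oxygen path is favoured over the ethoxy-bearing carbon at nitrogen path, of the paths computed. The geometry calculations carry energies of their own, and there the barrier in electronic energy above the separated molecules at B3LYP-D3(BJ)/def2-SVP in the gas phase on the ethoxy-bearing carbon at nitrogen path, 25.7 kcal/mol, is higher than that on the ethoxy-bearing carbon at oxygen path, 19.5 kcal/mol. For the two products of the fork, the reaction energy in electronic energy between the separate, relaxed molecules of the two sides at ωB97M-V/def2-TZVP//B3LYP-D3(BJ)/def2-SVP in the gas phase on the ethoxy-bearing carbon at oxygen path, -17.9 kcal/mol, is lower than that on the ethoxy-bearing carbon at nitrogen path, -14.5 kcal/mol.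

The remaining contrast between the two saddle points lies on the oxygen end of the chain, where the charge on O6 at the transition state of the ethoxy-bearing carbon at oxygen path, -0.37 e, is more negative than that at the transition state of the ethoxy-bearing carbon at nitrogen path, -0.31 e. Does the charge on O6 at the transition state go along with the barrier?

In this pair the lower barrier in electronic energy above the separated molecules at ωB97M-V/def2-TZVP//B3LYP-D3(BJ)/def2-SVP in the gas phase goes with the more negative charge on O6 at the transition state.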